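`FC(F)(F)[C:2]1=[CH:3][CH2:8]C[CH2:5]1>>FC(F)(F)[C:2]1=[CH:5]C[CH:8]=[CH:3]1.[H][H]`

`Cc1ccc([C:2]2=[CH:3][CH2:8]C[CH2:5]2)cc1>>Cc1ccc([C:2]2=[CH:5]C[CH:8]=[CH:3]2)cc1.[H][H]`

As drawn, from left to right, either reaction is a loss of dihydrogen from a five-membered ring (a 1,4-elimination across the ring).

In both reactions the ring is the same: five atoms, namely C2, C3, C8, C5 and one unlabelled methylene carbon that lies between C8 and C5 and takes no part in the bond changes as drawn. Each reactant, in the trifluoromethyl member and in the 4-methylphenyl member alike, is a cyclopentene with its double bond between C2 and C3. C8 is a methylene carbon joined to C3, and C5 is a methylene carbon joined to C2; H8 sits on C8 and H5 on C5. In both members H8-H5 forms, while H8-C8 breaks and C5-H5 breaks. C8-C3 rises to a double bond, C2-C5 rises to a double bond, and C3-C2 drops to a single bond. The members differ in one group, the substituent on C2: a trifluoromethyl group in the trifluoromethyl member, a 4-methylphenyl group in the 4-methylphenyl member. C2 carries no reacting hydrogen; it is bonded to C5, which carries H5, and to C3, which is bonded to C8. The products are dihydrogen and a cyclopentadiene that still bears the group on C2.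

The barriers are told in electronic energy, all of them at B3LYP-D3(BJ)/def2-SVP; the geometries come from the gas phase for both media; the zero of both barriers is the reactant at its lowest located minimum; at 1.0 kcal/mol or less a gap counts as too close to call.

The barriers in the gas phase are 62.2 kcal/mol for the trifluoromethyl member and 61.1 kcal/mol for the 4-methylphenyl member; between the two lies a gap of 1.1 kcal/mol, the 4-methylphenyl member being the lower.

In a conductor-like polarizable continuum model of toluene one finds a barrier of 61.8 kcal/mol for the trifluoromethyl member and of 60.8 kcal/mol for the 4-methylphenyl member; at 1.0 kcal/mol apart the two are too close to call.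

With the change of medium the trifluoromethyl member's barrier moves by -0.4 kcal/mol and the 4-methylphenyl member's by -0.3 kcal/mol; with its sign, as the 4-methylphenyl member's barrier less the trifluoromethyl member's, the gap reads -1.1 kcal/mol and then -1.0 kcal/mol: a move of 0.1 kcal/mol.

Over 213 counted pairs, made of 178 reactions of this class, a barrier's move has a median size of 0.4 kcal/mol, a gap's move one of 0.1 kcal/mol, and eight of ten gaps move by no more than 0.1 kcal/mol; 60 of the pairs have a gap that is called in the gas phase: in the conductor-like model of toluene the order is kept in 53 of these, turned round in none and too close to call in 7; this pair is one of those counted.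

As for a further pair of this class, the gap in the conductor-like model of toluene is estimated as the gap in the gas phase, plus or minus 0.1 kcal/mol in eight cases of ten; the barriers themselves move at least twice as far: 0.4 kcal/mol in the median against 0.1 kcal/mol; these numbers are on the change of medium alone, not on how true the continuum model is.

With 0.1 kcal/mol, the move of this pair's gap lies within the 0.1 kcal/mol that eight of ten keep; and the order that is called in the gas phase cannot be called in the conductor-like model of toluene.

How often such an estimate holds was counted on some computed cases of the class; for further cases it may hold less often.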